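`[H]/N=[C:3](\[O:7]C)[C:5](C)=[O:9].C[OH:1]`

The ring belongs to the saddle point: there the reacting atoms C3, O1, H1, O9, C5 and O7 form a ring of six atoms. Go round it and every link is a bond that changes.

Now the drawn structures. In `[H]/N=[C:3](\[O:7]C)[C:5](C)=[O:9]`, C3 carries the imine nitrogen and the methoxy oxygen O7, and its neighbour C5 carries a methyl group and the carbonyl oxygen O9. The partner is the alcohol `C[OH:1]`, with H1 on O1. In the product `[H]/N=[C:3](\[O:1]C)[C:5](C)([OH:9])[O:7]C`, O1 is bonded to C3, C5 holds both O7 and O9, and the former H1 is on O9. Three bonds form: C3-O1, C5-O7 and O9-H1. Two break: C3-O7 and O1-H1. C5-O9 drops to a single bond. So the methoxy oxygen O7 changes carbon, the alcohol oxygen takes its old place, and the alcohol's hydrogen ends up on the carbonyl oxygen, all in the same step.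

The saddle point and the minima on both sides were optimised at B3LYP-D3(BJ)/def2-SVP. Every other level in these notes is a single point on those geometries. Two questions for me to keep open: how high is the barrier to this exchange, and how far does the number differ from one level to another?

Barriers are counted from the separated molecules; unless something else is named they are given in electronic energy, in the gas phase, at B3LYP-D3(BJ)/def2-SVP. For this step the calculation arrives at a barrier of 41.8 kcal/mol in electronic energy above the separated molecules at B3LYP-D3(BJ)/def2-SVP in the gas phase. That number is my reference for each shift below.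

First comes the level with the same basis set as the geometry's level. What does it give for this saddle point? On those geometries, B3LYP/def2-SVP has a barrier of 46.8 kcal/mol in electronic energy above the separated molecules at B3LYP/def2-SVP//B3LYP-D3(BJ)/def2-SVP in the gas phase. Going from B3LYP-D3(BJ)/def2-SVP to B3LYP/def2-SVP//B3LYP-D3(BJ)/def2-SVP, in electronic energy in the gas phase, raises the barrier, counted from the separated molecules, by 5.0 kcal/mol.

The remaining two levels share a different basis set, and each has its own functional, so two things change at once. Next is M06-2X/def2-TZVP, which has a barrier of 50.2 kcal/mol in electronic energy above the separated molecules at M06-2X/def2-TZVP//B3LYP-D3(BJ)/def2-SVP in the gas phase. Going from B3LYP-D3(BJ)/def2-SVP to M06-2X/def2-TZVP//B3LYP-D3(BJ)/def2-SVP, in electronic energy in the gas phase, raises the barrier, counted from the separated molecules, by 8.4 kcal/mol.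

That leaves ωB97M-V/def2-TZVP, and for it the calculation has a barrier of 48.0 kcal/mol in electronic energy above the separated molecules at ωB97M-V/def2-TZVP//B3LYP-D3(BJ)/def2-SVP in the gas phase. Going from B3LYP-D3(BJ)/def2-SVP to ωB97M-V/def2-TZVP//B3LYP-D3(BJ)/def2-SVP, in electronic energy in the gas phase, raises the barrier, counted from the separated molecules, by 6.3 kcal/mol.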